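Start with the groups around the reacting atoms in `CC(C)[C-:7]([CH:2]=[CH2:6])[N+:3]#[C:9]C>>CC(C)[C:7]1=[CH:2][CH2:6][C:9](C)=[N:3]1`. The step drawn here, read from left to right, is a 1,5-electrocyclisation of a C-vinyl nitrile ylide. What do you see at C7? It has three neighbours: an isopropyl group, the vinyl group made up of C2 and C6, and N3. C7 carries the formal negative charge, and N3 beside it carries the formal positive charge. Now walk along the chain from N3. A triple bond joins N3 to C9, and C9 bears a methyl group. Go the other way from C7 and you meet C2, which bears one hydrogen, and then C6, a terminal methylene carbon with two hydrogens. You can read the reactant as an open chain of five atoms, running C6, C2, C7, N3, C9, with the isopropyl group on C7 and the methyl group on C9.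

Which bonds have to change? Look at the two ends of that chain, C6 and C9: these are the atoms that meet. C9-C6 forms, and it is the one new bond between atoms that were apart. C2-C6 drops to a single bond, and C7-C2 rises to a double bond. And what is new in the product? You now have a neutral five-membered ring of C7, C2, C6, C9 and N3, with no formal charges left. C7 bears the isopropyl group and a double bond to C2, C6 is a ring methylene, and C9 bears the methyl group and a double bond to N3.

Barriers from the reactant at its lowest located minimum, in electronic energy, in the gas phase, on geometries optimised at B3LYP-D3(BJ)/def2-SVP. From B3LYP-D3(BJ)/def2-SVP to ωB97M-V/def2-TZVP this step's barrier goes from 12.7 kcal/mol to 9.7 kcal/mol: by -3.0 kcal/mol. Among the 66 steps of its class computed alike the median move is -2.7 kcal/mol; between -3.4 kcal/mol and -2.2 kcal/mol lie eight of ten: this step lies inside that span. For a next step of this class computed alike: add the class's median to the barrier at B3LYP-D3(BJ)/def2-SVP and allow for 0.7 kcal/mol: in eight of ten or more of these steps the sum lay that near the barrier at ωB97M-V/def2-TZVP. For this step too the sum came within the allowance: 10.0 kcal/mol, 0.3 kcal/mol from its barrier at ωB97M-V/def2-TZVP; taken as it is, the barrier at B3LYP-D3(BJ)/def2-SVP misses that at ωB97M-V/def2-TZVP by 3.0 kcal/mol; this step is one of the 66 steps counted.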